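`O=[c:8]1[o:6][c:1](-c2ccc(-c3cc(F)cc(F)c3)o2)[n:3][s:5]1>>O=[C:8]=[O:6].Fc1cc(F)cc(-c2ccc([C:1]#[N+:3][S-:5])o2)c1`

`CC(C)(C)Oc1ccc(-[c:1]2[n:3][s:5][c:8](=O)[o:6]2)o1>>CC(C)(C)Oc1ccc([C:1]#[N+:3][S-:5])o1.O=[C:8]=[O:6]`

Read from left to right, both reactions drawn here are of one class: each is a loss of carbon dioxide from a 1,3,4-oxathiazol-2-one to a nitrile sulfide.

Both the 3,5-difluorophenyl member and the tert-butoxy member carry the same five-membered ring, and that ring is where the bonds change. Walk round it and you meet C1, N3, S5, C8 and O6, with O6 bonded back to C1. C8 is the carbonyl carbon, and its carbonyl oxygen stands outside the ring. C1 carries a furan, attached through a furan carbon next to the furan oxygen.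

In both reactions two ring bonds break: C1-O6 and S5-C8. No new bond forms between atoms that started apart. The ring opens into two fragments. C8 and O6 leave with the carbonyl oxygen as carbon dioxide, the same small molecule from both members. C1, N3 and S5 stay on the furan as a chain, drawn with a triple bond between C1 and N3, a positive charge on N3 and a negative charge on S5.

The one thing changed is the group on the opposite side of the furan, on the other carbon next to the furan oxygen. In the 3,5-difluorophenyl member, that carbon holds a benzene ring with two fluorines. In the tert-butoxy member, it holds an oxygen bonded to a tertiary butyl group. This group stands on no reacting atom and on no neighbour of one: it sits across the furan from the carbon attached to C1. Each member's nitrile sulfide carries its group on that same furan carbon.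

Both members' barriers are counted from the reactant at its lowest located minimum; all barriers here are electronic energies from one level, B3LYP-D3(BJ)/def2-SVP; at 1.0 kcal/mol or less a gap counts as too close to call; one set of geometries, from the gas phase, serves both media.

In the gas phase, the 3,5-difluorophenyl member has a barrier of 35.4 kcal/mol and the tert-butoxy member one of 32.1 kcal/mol; the tert-butoxy member's is the lower by 3.3 kcal/mol.

In a conductor-like polarizable continuum model of toluene one finds a barrier of 35.5 kcal/mol for the 3,5-difluorophenyl member and of 30.7 kcal/mol for the tert-butoxy member; the tert-butoxy member's is the lower by 4.8 kcal/mol.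

With the change of medium the 3,5-difluorophenyl member's barrier moves by +0.1 kcal/mol and the tert-butoxy member's by -1.4 kcal/mol; the gap, the tert-butoxy member's barrier less the 3,5-difluorophenyl member's, goes from -3.3 kcal/mol to -4.8 kcal/mol: a move of 1.5 kcal/mol.

With 189 pairs of 157 reactions of this class counted, a barrier's move has a median size of 0.5 kcal/mol, a gap's move one of 0.3 kcal/mol, and eight of ten gaps move by no more than 0.6 kcal/mol; counted over the 73 pairs whose gap is called in the gas phase: the same order in the conductor-like model of toluene in 63, the other order in none, too close to call in 10; the count holds this pair too.

With a further pair of the class in view, carry the gap over from the gas phase to the conductor-like model of toluene unchanged and allow 0.6 kcal/mol, which covers eight cases of ten; the barriers themselves move somewhat further: 0.5 kcal/mol in the median against 0.3 kcal/mol, less than twice as far; these numbers are on the change of medium alone, not on how true the continuum model is.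

Worked on this pair: a move of 1.5 kcal/mol, beyond the 0.6 kcal/mol that eight of ten keep; the tert-butoxy member has the lower barrier in the gas phase and in the conductor-like model of toluene alike: the order holds.

How often such an estimate holds was counted on some computed cases of the class; for further cases it may hold less often.

On the same geometries the more reliable ωB97M-V/def2-TZVP gives gas-phase barriers of 43.9 kcal/mol for the 3,5-difluorophenyl member and 38.8 kcal/mol for the tert-butoxy member.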